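The reactant is a guanidine-type chain: a central carbon carries an amino group, an amine nitrogen that holds a cyano group, and a double bond to a nitrogen that bears a further amino group. In the product the cyano group sits on that other nitrogen, and the nitrogen it left is an imine nitrogen. Labelled, the step is `N#[C:4][NH:3]/[C:7](N)=[N:2]/N>>[H]/[N:3]=[C:7](\N)[N:2](N)[C:4]#N`. N2-C4 forms and N3-C4 breaks.

In the order reactant end of the path, transition state, product end, the bonds that change have these Wiberg orders (IAO basis, at B3LYP-D3(BJ)/def2-SVP): N2-C4 0.01, 0.67, 1.15; N3-C4 1.16, 0.72, 0.01; N3-C7 1.03, 1.29, 1.75; C7-N2 1.69, 1.29, 0.98.

The cyano carbon C4 is the atom common to the new bond and the broken one, and in the calculation of the bonds that form or break, N2-C4, which forms, has come furthest at the transition state, 58% of its change in bond order, and N3-C4, which breaks, least, 39%.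

Over the bonds that form or break (N2-C4 and N3-C4), and not over those that only change their order, the synchronicity at the transition state comes to 0.80; at 1 all of them would have gone through the same share of their change in bond order.

With C7 between the two nitrogens, the reacting atoms close a ring of four atoms at the transition state. N3-C4 makes up 54% of the stretching of the two forming and breaking bonds in the transition state's imaginary mode (410i cm-1): the largest share.

Again reactant end, transition state, product end of the path: the labelled atoms' IAO charges, at B3LYP-D3(BJ)/def2-SVP, in e: C4 0.21, 0.17, 0.20; N3 -0.32, -0.39, -0.54; C7 0.35, 0.38, 0.35; N2 -0.33, -0.16, -0.09.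

N2 is the hydrazine-type nitrogen of the drawing, doubly bonded to C7 in the reactant and carrying a terminal amino group on both sides of the arrow. By the computed charges, the largest shift toward positive charge among the labelled atoms on the way to the transition state is N2's: 0.17 e.

Reactant end of the path, transition state, product end: in that order, the sum of the Wiberg orders of the changing bonds that end at one atom: N2 (N2-C4 and C7-N2): 1.70, 1.96, 2.13, the transition state's neither the lowest nor the highest of the three by as much as 0.10.

For the passage of the cyano group from one nitrogen of the chain to the other, the calculation gives a barrier of 39.8 kcal/mol in electronic energy above the minimum at the reactant end of the path at ωB97M-V/def2-TZVP//B3LYP-D3(BJ)/def2-SVP in the gas phase.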